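How does the group on the nitrogen of a nitrone change the climb when that nitrone adds across an alkyne carrying boron?

Take the (methoxycarbonyl)methyl member as drawn: `COC(=O)C[N+:4](=[CH2:8])[O-:3].COB(OC)[C:1]#[CH:2]>>COB(OC)[C:1]1=[CH:2][O:3][N:4](CC(=O)OC)[CH2:8]1`. N4 carries the (methoxycarbonyl)methyl group and is bonded to both reacting ends of the nitrone, the bare methylene carbon C8 and the oxygen O3. On the alkyne `[CH:2]#[C:1]B(OC)OC`, C1 bears the boron with its two methoxy groups, and C2 bears one hydrogen. C8-C1 forms and O3-C2 forms in the same step, C8-N4 drops to a single bond, C1-C2 drops from a triple to a double bond, and the reacting atoms make a ring of five atoms at the transition state.

All four members share this and differ at N4, one bond from C8 and O3. The other three nitrones are `C=CC[N+:4](=[CH2:8])[O-:3]` with an allyl group, `[CH2:8]=[N+:4]([O-:3])c1ccccc1` with a phenyl group and `[CH2:8]=[N+:4]([O-:3])C1CC1` with a cyclopropyl group. In the allyl and (methoxycarbonyl)methyl members, N4 holds a methylene carbon that carries the vinyl end or the ester group. In the phenyl and cyclopropyl members, N4 holds a ring carbon directly.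

The forecaster reasoned that the empty orbital on boron would make the alkyne electron-poor and that the filled orbital of the nitrone would govern the pairing. A group that pushes that filled orbital up should lower the barrier, and a group that delocalises or drains the dipole should raise it. The forecaster expected the cyclopropyl group to feed electrons into the nitrogen through its bent bonds and to react most easily. The allyl group should act as a plain alkyl group with its double bond too remote to conjugate, and it would come next. The ester one carbon from N4 should drain the dipole and slow that member further. The forecaster expected the phenyl group to stabilise the dipole by conjugation, and it thought that this stabilisation would have to be paid back on the way to the transition state, placing the phenyl member highest.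

Now to the calculation: here the level is ωB97M-V/def2-TZVP//B3LYP-D3(BJ)/def2-SVP in the gas phase, energies are told in electronic energy and a barrier is measured from the separated molecules, save where something else is named. On the sequence of the four barriers, the blind forecast that the barriers would rise in the order the cyclopropyl member, the allyl member, the (methoxycarbonyl)methyl member and the phenyl member does not hold: in rising order of the barrier in electronic energy above the separated molecules at ωB97M-V/def2-TZVP//B3LYP-D3(BJ)/def2-SVP in the gas phase: the phenyl member, 6.3 kcal/mol; the (methoxycarbonyl)methyl member, 8.8 kcal/mol; the allyl member, 10.1 kcal/mol, and the cyclopropyl member, 10.7 kcal/mol, about the same. The calculation spans a range of 4.4 kcal/mol between the lowest and the highest value of the barrier in electronic energy above the separated molecules at ωB97M-V/def2-TZVP//B3LYP-D3(BJ)/def2-SVP in the gas phase in the series.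

Then the transition states themselves; bond orders are Wiberg bond orders in the IAO basis and charges are IAO charges, at B3LYP-D3(BJ)/def2-SVP. The transition state is early in all four members. Where a ring carbon sits on N4, the optimised structures have C8-C1 measuring 2.27 Å at the transition state of the phenyl member and C8-C1 measuring 2.23 Å at the transition state of the cyclopropyl member. Where a methylene carbon sits on N4, they have C8-C1 measuring 2.28 Å at the transition state of the allyl member and C8-C1 measuring 2.25 Å at the transition state of the (methoxycarbonyl)methyl member. How do the two new bonds compare within a member? At the transition state of the phenyl member, O3-C2 and C8-C1 are about equally far along, and O3-C2 and C8-C1 are about equally far along at the transition state of the cyclopropyl member. O3-C2 and C8-C1 are about equally far along at the transition state of the (methoxycarbonyl)methyl member.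

Now look past the transition state to the products: in rising order of the reaction energy in electronic energy between the separate, relaxed molecules of the two sides at ωB97M-V/def2-TZVP//B3LYP-D3(BJ)/def2-SVP in the gas phase: the (methoxycarbonyl)methyl member, -51.5 kcal/mol, and the phenyl member, -51.2 kcal/mol, about the same; the allyl member, -48.9 kcal/mol, and the cyclopropyl member, -48.9 kcal/mol, about the same. Does the reaction energy go along with the barrier here?

Among the four members, in every pair that differs in both, the lower barrier in electronic energy above the separated molecules at ωB97M-V/def2-TZVP//B3LYP-D3(BJ)/def2-SVP in the gas phase goes with the lower reaction energy between the separate, relaxed molecules of the two sides; in one further pair the barrier differs though the reaction energy does not.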